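In `[N-:5]=[N+:6]=[O:4].COc1ccc([C:2]#[CH:7])cc1>>COc1ccc(-[c:2]2[n:5][n:6][o:4][cH:7]2)cc1` the bonds to make are O4-C7 and N5-C2, and no pair of labelled atoms loses its link outright. The step drawn here, read from left to right, is a 1,3-dipolar cycloaddition of nitrous oxide to an alkyne. On the left stands nitrous oxide, a chain of three atoms with N6 in the middle, N5 at one end and O4 at the other. It is drawn with two double bonds, a formal negative charge on N5 and a formal positive charge on N6. Beside it stands the alkyne, with a triple bond C7-C2. C7 carries a hydrogen and C2 carries a benzene ring, and that ring bears a methoxy group para to the alkyne. On the right stands one neutral molecule: the same benzene ring, now attached through C2 to a new five-membered ring of two carbons, two nitrogens and one oxygen. The new bond O4-C7 joins the oxygen end of the chain to the carbon with the hydrogen. The new bond N5-C2 joins the nitrogen end to the carbon with the benzene ring. O4-N6 drops to a single bond, and O4 stands between N6 and C7. C7-C2 is drawn as a double bond in the ring. The formal charges on N5 and N6 are gone as drawn. The energies are electronic, in the gas phase; each reaction energy is taken between the separate, relaxed molecules of the two sides; one set of geometries, optimised at B3LYP-D3(BJ)/def2-SVP, serves both levels. This step's reaction energy reads -44.5 kcal/mol at B3LYP-D3(BJ)/def2-SVP and -38.7 kcal/mol at B3LYP-D3(BJ)/def2-TZVP: a shift of +5.8 kcal/mol. In this class, with 119 steps counted, the shift has its median at +5.8 kcal/mol; +5.3 kcal/mol to +6.3 kcal/mol holds eight of ten; this step is among those counted and lies inside that span. For a further step in this class, the reaction energy at B3LYP-D3(BJ)/def2-TZVP is estimated as the one at B3LYP-D3(BJ)/def2-SVP plus 5.8 kcal/mol, give or take 0.5 kcal/mol, as far as that span reaches from the median; it is the shift's spread that the margin measures: how near either level comes to the true value is another matter. On this step -44.5 kcal/mol plus 5.8 kcal/mol gives -38.7 kcal/mol, which is the value computed at B3LYP-D3(BJ)/def2-TZVP to the tenth; without the median shift the two values lie 5.8 kcal/mol apart.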